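`FC(F)[C:2](=[CH2:9])[CH2:8][S:5][C:6]#[N:3]`

I look at the groups first. C2 carries a difluoromethyl group and stands between two methylene ends, C8 and C9. C2 is double-bonded to C9 and single-bonded to C8. C8 carries a sulfur, S5, and S5 carries the cyano group, with carbon C6 and nitrogen N3. The step as drawn is `FC(F)[C:2](=[CH2:9])[CH2:8][S:5][C:6]#[N:3]>>FC(F)[C:2]([CH2:9][N:3]=[C:6]=[S:5])=[CH2:8]`.

Now I read the right side against the left. N3-C9 forms. S5-C8 breaks. C8-C2 rises to a double bond, and C2-C9 drops to a single bond. C6-S5 gains double-bond character. N3-C6 is drawn triple on the left and double on the right.

The step drawn here, read from left to right, is a [3,3]-sigmatropic rearrangement of an allylic cyanate or thiocyanate to an isocyanate or isothiocyanate.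

At the saddle point the reacting atoms form a ring of six atoms. I take that saddle point and the minima on both sides as optimised at B3LYP-D3(BJ)/def2-SVP in the gas phase. Every other level here is a single point on those geometries. Two questions are open. How high is the barrier? How far does the number differ from level to level?

Read every energy as electronic energy at B3LYP-D3(BJ)/def2-SVP in the gas phase unless the sentence names something else, and every barrier as measured from the reactant at its lowest located minimum.

I start with the shifts, and the dispersion term comes up at once. At B3LYP-D3(BJ)/def2-SVP, in electronic energy, the D3(BJ) dispersion term lowers the barrier, counted from the reactant at its lowest located minimum, by 1.6 kcal/mol. Now I step through the single points, one level at a time. With B3LYP-D3(BJ)/def2-SVP as the reference, M06-2X/6-311+G(d,p)//B3LYP-D3(BJ)/def2-SVP gives a barrier, counted from the reactant at its lowest located minimum, that is 6.3 kcal/mol higher, in electronic energy in the gas phase. I keep the same functional name and change the basis set. With B3LYP-D3(BJ)/def2-SVP as the reference, M06-2X/6-31G(d)//B3LYP-D3(BJ)/def2-SVP gives a barrier, counted from the reactant at its lowest located minimum, that is 5.8 kcal/mol higher, in electronic energy in the gas phase. Two levels remain. With B3LYP-D3(BJ)/def2-SVP as the reference, PBE0-D3(BJ)/def2-TZVP//B3LYP-D3(BJ)/def2-SVP gives a barrier, counted from the reactant at its lowest located minimum, that is 3.6 kcal/mol higher, in electronic energy in the gas phase. I go on to the last one. With B3LYP-D3(BJ)/def2-SVP as the reference, ωB97M-V/def2-TZVP//B3LYP-D3(BJ)/def2-SVP gives a barrier, counted from the reactant at its lowest located minimum, that is 7.8 kcal/mol higher, in electronic energy in the gas phase.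

That settles the shifts, so I turn to the barriers themselves, in the same order. How high is the barrier at each level? In the calculation, the barrier in electronic energy above the reactant at its lowest located minimum in the gas phase, always with the saddle point and the minima on both sides as optimised at B3LYP-D3(BJ)/def2-SVP, comes to 18.9 kcal/mol at B3LYP-D3(BJ)/def2-SVP, 20.5 kcal/mol at B3LYP/def2-SVP, 25.2 kcal/mol at M06-2X/6-311+G(d,p), 24.7 kcal/mol at M06-2X/6-31G(d), 22.5 kcal/mol at PBE0-D3(BJ)/def2-TZVP and 26.7 kcal/mol at ωB97M-V/def2-TZVP.

Now the other end of the step, the product `C=C(CN=C=S)C(F)F` set against the reactant `C=C(CSC#N)C(F)F`. How does the energy of that change read at each level? I begin where the geometries were found, and the calculation has a reaction energy of -12.0 kcal/mol at B3LYP-D3(BJ)/def2-SVP in the gas phase, in electronic energy, between the reactant and the product, each at its lowest located minimum. Next I write down a reaction energy of -14.2 kcal/mol at B3LYP/def2-SVP//B3LYP-D3(BJ)/def2-SVP in the gas phase, in electronic energy, between the reactant and the product, each at its lowest located minimum. The following single point is computed as a reaction energy of -6.4 kcal/mol at M06-2X/6-311+G(d,p)//B3LYP-D3(BJ)/def2-SVP in the gas phase, in electronic energy, between the reactant and the product, each at its lowest located minimum. Then comes a reaction energy of -7.3 kcal/mol at M06-2X/6-31G(d)//B3LYP-D3(BJ)/def2-SVP in the gas phase, in electronic energy, between the reactant and the product, each at its lowest located minimum. I note a reaction energy of -8.6 kcal/mol at PBE0-D3(BJ)/def2-TZVP//B3LYP-D3(BJ)/def2-SVP in the gas phase, in electronic energy, between the reactant and the product, each at its lowest located minimum. The list closes with a reaction energy of -4.3 kcal/mol at ωB97M-V/def2-TZVP//B3LYP-D3(BJ)/def2-SVP in the gas phase, in electronic energy, between the reactant and the product, each at its lowest located minimum.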